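I start with what is drawn. The hydrogen member is `[H]/[N:7]=[CH:3]/[O:2][CH2:5][CH:8]=[O:6]`, the amino member is `[H]/[N:7]=[CH:3]/[O:2][CH2:5][C:8](N)=[O:6]`. In both, an imine nitrogen N7 sits on C3. C3 carries O2, O2 carries the methylene C5, and C5 is joined to the carbonyl carbon C8 with its oxygen O6. The one group that varies sits on C8 itself, an atom that takes up a new bond.

I write down the bonds. N7-C8 forms. C5-O6 forms and closes a three-membered ring. O2-C5 breaks. The reacting atoms make a ring of six in the transition state. The products are `O=CN[C@H]1CO1` and `N[C@]1(NC=O)CO1`.

Now the guess from the structures alone. The forecaster reasoned that the attack of N7 on C8 would be the critical event. It reasoned that an aldehyde carbon should accept a nucleophile readily. An amide carbon was expected to resist, because the amino lone pair would feed into the carbonyl. The forecaster thought the amide oxygen might push harder at C5, but it judged that this displacement should respond weakly to the change. The hydrogen member was expected to have the easier climb by a clear margin.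

I need energies, and what follows is electronic energy at ωB97M-V/def2-TZVP on geometries from B3LYP-D3(BJ)/def2-SVP in the gas phase wherever nothing else is named, with each barrier counted from the minimum at the reactant end of the path. On the ordering, the blind forecast that the hydrogen member would have the lower barrier holds: the barrier in electronic energy above the minimum at the reactant end of the path at ωB97M-V/def2-TZVP//B3LYP-D3(BJ)/def2-SVP in the gas phase for the hydrogen member, 45.4 kcal/mol, is lower than that for the amino member, 59.9 kcal/mol. The calculation gives the difference directly: the barrier in electronic energy above the minimum at the reactant end of the path at ωB97M-V/def2-TZVP//B3LYP-D3(BJ)/def2-SVP in the gas phase of the amino member lies 14.5 kcal/mol above that of the hydrogen member. On its size, the blind forecast of 6.0 kcal/mol for the gap by which the hydrogen member would lie below the other, both barriers taken in electronic energy above the minimum at the reactant end of the path at ωB97M-V/def2-TZVP//B3LYP-D3(BJ)/def2-SVP in the gas phase, came out 8.5 kcal/mol too small.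

I turn to the transition states. A convention comes with them: charges are IAO charges and bond orders are Wiberg bond orders in the IAO basis, at B3LYP-D3(BJ)/def2-SVP. The group stands on C8. I ask about its new bond to N7: the share of its change in bond order that N7-C8 has made at the transition state of the hydrogen member, 77%, and the share of its change in bond order that C8-N7 has made at the transition state of the amino member, 77%, are about the same. Then the bond that breaks: the share of its change in bond order that O2-C5 has made at the transition state of the hydrogen member, 59%, and the share of its change in bond order that C5-O2 has made at the transition state of the amino member, 59%, are about the same. Then the ring closure: the share of its change in bond order that C5-O6 has made at the transition state of the hydrogen member, 39%, and the share of its change in bond order that O6-C5 has made at the transition state of the amino member, 39%, are about the same. Within each member I check the sequence. At the transition state of the hydrogen member, N7-C8 is further along than C5-O6, and at the transition state of the amino member, O6-C5 is less advanced than C8-N7. On the position along the path, the transition state is central in both members.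

Charges next. On the substituted carbon, the charge on C8 at the transition state of the amino member, 0.43 e, is more positive than that at the transition state of the hydrogen member, 0.22 e. On its attacking partner, the charge on N7 at the transition state of the hydrogen member, -0.32 e, and that at the transition state of the amino member, -0.32 e, are about the same. On the carbonyl oxygen, the charge on O6 at the transition state of the hydrogen member, -0.59 e, and that at the transition state of the amino member, -0.59 e, are about the same.

I finish with where each step ends: the reaction energy in electronic energy between the minima at the two ends of the path at ωB97M-V/def2-TZVP//B3LYP-D3(BJ)/def2-SVP in the gas phase for the hydrogen member, 4.4 kcal/mol, is lower than that for the amino member, 21.4 kcal/mol.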